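In `CO[C:9]1=[N:8][C@@H:3](c2ccncc2)[CH2:4]1>>CO[C:9](/[N:8]=[CH:3]\c1ccncc1)=[CH2:4]`, a methoxy group sits on C9 and a pyridine ring sits on C3, joined through the ring carbon opposite the pyridine nitrogen. As drawn, from left to right, this step is a four-electron ring opening of a 1-azetine.

What does the reactant consist of? Its four-membered ring holds three carbons and one nitrogen, in the sequence C9, N8, C3, C4. C9 carries the methoxy oxygen and has a double bond to N8. N8 has no substituent beyond its two ring neighbours. C3 is a stereocentre, with N8, C4, the pyridine ring and one hydrogen as its four neighbours. C4 is a methylene carbon lying between C3 and C9.

Where do the hydrogens go? The drawn structures keep them in place: C3 has one hydrogen on both sides of the arrow, and C4 has two.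

Which bonds change? One ring bond is lost: C4-C3 breaks, which opens the ring between the methylene carbon and the carbon bearing the pyridine ring. The three other ring bonds remain, and each changes its order as drawn. C9-N8 drops to a single bond. C4-C9 rises to a double bond. N8-C3 rises to a double bond.

What is new in the product? It is an open chain with two carbon-nitrogen links at N8, and the pyridine ring is its one remaining ring. C4 is now a terminal methylene end, doubly bonded to C9, which still bears the methoxy group. C3 is now a trigonal carbon bearing the pyridine ring and one hydrogen, and the stereocentre of the reactant is gone.

Geometries from B3LYP-D3(BJ)/def2-SVP; on them electronic energies in the gas phase, barriers from the reactant at its lowest located minimum. This step's barrier reads 38.0 kcal/mol at B3LYP/def2-SVP and 36.6 kcal/mol at B3LYP-D3(BJ)/def2-SVP, a move by -1.4 kcal/mol. In its class, 328 steps computed alike, the same change comes to -0.3 kcal/mol in the median and to between -1.3 kcal/mol and +0.3 kcal/mol in eight of ten: this step lies under the lower end of that span. The class's median move, -0.3 kcal/mol, is small: what counts on a next step of this class computed alike is the allowance: the barrier at B3LYP/def2-SVP with the median added came within 1.0 kcal/mol of the barrier at B3LYP-D3(BJ)/def2-SVP in eight of ten or more of these steps. Tried on this step: 37.7 kcal/mol expected, 36.6 kcal/mol found at B3LYP-D3(BJ)/def2-SVP: off by 1.1 kcal/mol, outside the allowance.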